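In `CO[c:8]1[cH:9][cH:2]c(=O)o[cH:6]1.C[C:1]#[CH:3]>>CO[C:8]1=[CH:9][C@@H:2]2C(=O)O[C@H:6]1[CH:3]=[C:1]2C`, which bonds have to be made and which broken?

The step drawn here, read from left to right, is a Diels-Alder reaction of a 2-pyrone with an alkyne.

Two bonds form, C2-C1 and C6-C3, and none breaks.

What sits at the atoms that take the new bonds? The pyrone is a ring of six atoms, one of them an oxygen and one a carbonyl carbon. C2 is bonded to the carbonyl carbon and bears a hydrogen. C6 is bonded to the ring oxygen and also bears a hydrogen. C9 bears a hydrogen, and a methoxy group sits on C8. The alkyne has three carbons: C1 bears a methyl group and C3 a hydrogen.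

Which other bonds differ between the two sides as drawn? C2-C9 and C8-C6 drop to single bonds. C9-C8 rises to a double bond. C1-C3 is triple in the alkyne and double in the product.

What is the product? It is one molecule, a bridged bicycle with C2 and C6 as its bridgeheads, each a drawn stereocentre. One bridge runs through C9 and C8, a second through C1 and C3, and the third through the carbonyl carbon and the ring oxygen.

The comparison is of electronic energies in the gas phase; one set of geometries, optimised at B3LYP-D3(BJ)/def2-SVP, serves both levels; reaction energies are differences between the separate, relaxed molecules of the two sides.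

The reaction energy of this step is -42.0 kcal/mol at B3LYP-D3(BJ)/def2-SVP, -44.5 kcal/mol at ωB97M-V/def2-TZVP: the reaction energy shifts by -2.5 kcal/mol.

Among the 389 steps counted for this class, the shift has a median of -2.1 kcal/mol, eight of ten from -3.2 kcal/mol to -1.2 kcal/mol; among those counted, this step lies inside that span.

Given a further step of the class, the estimate of the reaction energy at ωB97M-V/def2-TZVP is the value at B3LYP-D3(BJ)/def2-SVP less 2.1 kcal/mol, allowing 1.1 kcal/mol (how far the span above reaches from its median); that margin is on the change of level alone.

On this step: -42.0 kcal/mol less 2.1 kcal/mol gives -44.1 kcal/mol; at ωB97M-V/def2-TZVP the calculation gives -44.5 kcal/mol, 0.4 kcal/mol away, inside the margin.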